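At the reactant end of the path two separate molecules lie side by side: the nitrile oxide `N#C[C:6]#[N+:3][O-:7]` and the alkene `COC(=O)[C:2](NC(C)=O)=[CH2:5]`. In the nitrile oxide, C6 carries a cyano group and is drawn with a triple bond to N3, which bears a formal positive charge; O7, bound to N3, bears the formal negative charge. In the alkene, C2 carries both the methyl ester group and the acetamido group, while C5 is an unsubstituted methylene end. The product `COC(=O)[C@:2]1(NC(C)=O)[C:6](C#N)=[N:3][O:7][CH2:5]1` holds a ring of five atoms made of C2, C6, N3, O7 and C5. To reach it, C6-C2 forms and O7-C5 forms. In the drawn structures C6-N3 drops to a double bond and C2-C5 drops to a single bond. At the transition state the reacting atoms form a ring of five atoms, and the ester carbonyl group is s-trans to the reacting C2-C5 double bond.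

Three questions are open. Do the two new bonds change together or one after the other? Where on the path does the transition state lie? How high is the barrier?

Some conventions are needed to follow the path: bond orders are Wiberg bond orders in the IAO basis, and energies are given in electronic energy at B3LYP-D3(BJ)/def2-SVP in the gas phase, unless something else is named, and a barrier is counted from the complex of the two partners. The things to look at near the start of the bond-changing stretch are the two gaps, from C6 to C2 and from O7 to C5, and the energy that goes with them. In the calculation, 4% into the stretch of the path in which the bonds change, the electronic energy at B3LYP-D3(BJ)/def2-SVP in the gas phase stands at 12.6 kcal/mol above the complex of the two partners; C6-C2 is 2.58 Å long (bond order 0.05), O7-C5 is 2.44 Å long (0.07).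

The next thing to look for is the top of the profile. As located by the calculation, the transition state comes at 35% of the stretch of the path in which the bonds change, and judged by how far the bond changes have come, the transition state is early. How do the two new bonds compare at that point? The computed bond orders say that at the transition state, O7-C5 and C6-C2 are about equally far along. The climb to this point comes out as a barrier of 19.5 kcal/mol in electronic energy above the complex of the two partners at B3LYP-D3(BJ)/def2-SVP in the gas phase. A single-point energy on the same geometries gives a barrier of 21.3 kcal/mol in electronic energy above the complex of the two partners at ωB97M-V/def2-TZVP//B3LYP-D3(BJ)/def2-SVP in the gas phase.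

The question of sequence concerns the whole stretch and is settled by the course of the two bond orders. Along the path O7-C5 and C6-C2 change together. As for the profile as a whole, the path has a single stage.

What remains is the product end, where the ring is all but closed and the same two distances and the energy are again the quantities to read. There, 96% into the stretch of the path in which the bonds change, the electronic energy at B3LYP-D3(BJ)/def2-SVP in the gas phase stands at 17.6 kcal/mol below the complex of the two partners; C6-C2 is 1.65 Å long (bond order 0.85), O7-C5 is 1.57 Å long (0.86).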